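`CO[C:4]1=[N:7][C@@H:3](c2ccc(Br)cc2)[CH2:8]1`

C4 carries a methoxy group through its oxygen, and C3 carries a bromophenyl group and one hydrogen. The bromine stands para on that aromatic ring, opposite the ring carbon joined to C3. C8 has two hydrogens and no other group, and N7 has no substituent of its own.

The starting material, `CO[C:4]1=[N:7][C@@H:3](c2ccc(Br)cc2)[CH2:8]1`, is a four-membered ring of three carbons and one nitrogen. Going round it, C4 is double-bonded to N7, N7 is joined to C3, C3 is joined to C8, and C8 closes back onto C4. This puts the methoxy-bearing carbon and the aryl-bearing carbon on opposite corners of the ring, with N7 and C8 as the two atoms between them. C3 is the one stereocentre in the molecule.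

The whole change is `CO[C:4]1=[N:7][C@@H:3](c2ccc(Br)cc2)[CH2:8]1>>CO[C:4](/[N:7]=[CH:3]/c1ccc(Br)cc1)=[CH2:8]`. It involves one molecule, and no hydrogen moves from one atom to another. C8-C3 breaks, and the ring is gone. C8-C4 rises to a double bond, N7-C3 rises to a double bond, and C4-N7 drops to a single bond.

The product, `[CH2:8]=[C:4](/[N:7]=[CH:3]/c1ccc(Br)cc1)OC`, is an open chain with C8 at one end and C3 at the other, and N7 sits in the chain next to C3. C8 is now a terminal methylene carbon with its two hydrogens. The methoxy group stays on C4, so that carbon is the inner end of an enol ether. The bromophenyl group and the hydrogen stay on C3, which is now an imine carbon and no longer a stereocentre. The bromine stays where it was on the aromatic ring.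

As drawn, this reaction is a four-electron ring opening of a 1-azetine; a card of that class is counted over 41 such reactions that we have computed ourselves, each with a path that joins its two ends; all of them are computed here along the path that forms the new carbon-nitrogen double bond in the (E) form, and start from a 2-methoxy-1-azetine with a group at position 4. At ωB97M-V/def2-TZVP//B3LYP-D3(BJ)/def2-SVP in the gas phase, all energies are electronic; a barrier counts from the minimum at the reactant end of the path. On the card the middle eight tenths of the barriers run from 27.7 kcal/mol to 38.9 kcal/mol, around a median of 34.8 kcal/mol. With each member left out in turn, the median of the others misses its barrier by 2.9 kcal/mol on the mean and comes within two kcal/mol for 54% of them. Made without this reaction, the estimate is 34.8 kcal/mol. The barrier from the calculation itself is 33.8 kcal/mol. This barrier lies inside the span in which eight of ten of the card's barriers lie. The estimate is 1.0 kcal/mol too high; this miss is smaller than the card's mean error, 2.9 kcal/mol. At the saddle point, for C8-C3 eight of ten of the card's reactions have 2.12 Å to 2.17 Å, the card estimates 2.16 Å, and the calculation gives 2.16 Å. As judged by how far its bonds have changed, the saddle point is central.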